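How far along its path does the saddle point of this step lie, and how does that compare with other steps of its kind?

Let us start with the groups on the reacting atoms, as the drawing gives them: `Cl[C:8]#[N+:6][N-:9]c1ccccc1.C[CH:4]=[CH2:2]>>C[C@H:4]1[C:8](Cl)=[N:6][N:9](c2ccccc2)[CH2:2]1`. One reactant, `Cl[C:8]#[N+:6][N-:9]c1ccccc1`, has three atoms in a row at its reacting stretch: C8, N6 and N9. C8 bears a chlorine atom and is joined to N6 by a triple bond. N6 stands in the middle, carries a positive formal charge and has no group of its own. N9 carries a negative formal charge and bears a phenyl group. The other reactant, `C[CH:4]=[CH2:2]`, has two reacting carbons joined by a double bond. C4 bears a methyl group and one hydrogen, and C2 is a methylene end with two hydrogens.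

The step drawn here, read from left to right, is a 1,3-dipolar cycloaddition of a nitrile imine to an alkene.

Now follow the labels across the arrow. Two bonds form: C8-C4 and N9-C2. Each one joins an end of the three-atom row to an end of the alkene. The chlorine-bearing carbon C8 meets the methyl-bearing carbon C4, and the phenyl-bearing nitrogen N9 meets the methylene end C2. C4-C2 drops to a single bond, and C8-N6 drops to a double bond. N6-N9 is drawn as a single line on both sides of the arrow.

The product, `C[C@H:4]1[C:8](Cl)=[N:6][N:9](c2ccccc2)[CH2:2]1`, is a ring of five atoms. Walking round it from C4, one meets C8, N6, N9 and C2, and then C4 again. No atom leaves in this step: C8 still bears its chlorine, N9 its phenyl group, C4 its methyl group and its hydrogen, and C2 its two hydrogens. The chlorine and the methyl group therefore sit on neighbouring ring atoms, C8 and C4, and the phenyl group on N9 stands next to the methylene carbon C2. C4 now has four different neighbours, namely the methyl group, a hydrogen, C8 and C2, and the drawing fixes its configuration. The product carries no formal charges. What remains to ask is how far C8-C4 and N9-C2 have come when the path passes its saddle point.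

Counted from the complex of the two partners, the energies are electronic, at B3LYP-D3(BJ)/def2-SVP in the gas phase; how far a bond has come is measured by the share made of its change in Wiberg bond order from end to end of the path. 5.1 kcal/mol up to the saddle point, -66.2 kcal/mol from end to end of the path. The saddle point in numbers: C8-C4 2.39 Å (bond order 0.19) and N9-C2 2.54 Å (bond order 0.16). On the mean the two forming bonds have come 18% of their way at the saddle point; the 273 steps of its class computed alike show a median of 23%, eight of ten between 19% and 26%: this step lies at the lower edge of that span, within a point of its end. Cut in two at their median reaction energy, -56.0 kcal/mol, these steps part so: the more downhill half has its saddle points at a median of 22%, the other half at 25%: in this class the bonds have come less far at the saddle points of the more downhill steps; this step is of the more downhill half. Beside two other classes computed alike, from the most downhill on, each with its median reaction energy and the median of how far the bonds have come at its saddle points: this step's own class, 273 steps: -56.0 kcal/mol, 23%; 36 steps of the kind a transfer of two hydrogens from an amine borane to an imine: -19.1 kcal/mol, 38%; 44 steps of the kind a loss of carbon dioxide from a 1,3,4-oxathiazol-2-one to a nitrile sulfide: +8.6 kcal/mol, 62%. In this step's class the bonds have come within 4 points of the class's median in eight of ten or more of the steps: so much to allow for on a next step of the class; less far the more downhill that next step is.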